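Let us start with what stands on the board. The reactant is `CC(C)(C)NC=C=N`, with labels `C[C:4](C)([NH:8][CH:7]=[C:5]=[NH:6])[CH3:1]`. C4 is a quaternary carbon: it carries three methyl groups, one of them C1, and the nitrogen N8. N8 bears a hydrogen and is joined to C7, C7 is doubly bonded to C5, and C5 is doubly bonded again to the terminal nitrogen N6, which has its own hydrogen. In the product `[H]/[N:6]=[C:5]([CH3:1])\[CH:7]=[NH+:8]/[C-:4](C)C` the methyl carbon C1 sits on C5. So C4-C1 breaks and C1-C5 forms. As drawn, C4 ends with a formal negative charge and two methyl groups, N8 with a formal positive charge, C7-N8 rises to a double bond, and C7-C5 drops to a single bond.

What would one expect from the drawings alone? The forecaster reasoned that a saturated quaternary carbon gives up a methyl group reluctantly, and that the two remaining methyl groups would do nothing to help the negative charge left on it. It reasoned that the methyl group has to bridge several atoms on its way, so the barrier should be very high. The forecaster judged that a charge-separated product in the gas phase would lie well above the neutral reactant, so the transition state should come late. The forecaster pictured the migration as one smooth passage through one transition state, and it expected the breaking and the making to go together, with no plateau between them.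

Now we walk along the path. Two conventions before any number: unless something else is named, an energy here is an electronic energy at B3LYP-D3(BJ)/def2-SVP in the gas phase, and a barrier is counted from the minimum at the reactant end of the path; and the bond orders are of Wiberg's kind, in the IAO basis.

We look at the methyl carbon and its two partners, the carbon it leaves and the carbon it goes to. In the calculation, at 27% of the stretch of the path in which the bonds change the electronic energy at B3LYP-D3(BJ)/def2-SVP in the gas phase is 49.1 kcal/mol above the minimum at the reactant end of the path, with C1-C5 at 2.31 Å (bond order 0.15), C4-C1 at 2.00 Å (0.73).

Next we ask where the top lies and how high it is. The path's own summit gives a barrier of 58.5 kcal/mol in electronic energy above the minimum at the reactant end of the path at B3LYP-D3(BJ)/def2-SVP in the gas phase. On the same geometries the second functional yields a barrier of 63.1 kcal/mol in electronic energy above the minimum at the reactant end of the path at ωB97M-V/def2-TZVP//B3LYP-D3(BJ)/def2-SVP in the gas phase. On the height, the blind forecast of 64.0 kcal/mol for the barrier in electronic energy above the minimum at the reactant end of the path at B3LYP-D3(BJ)/def2-SVP in the gas phase was 5.5 kcal/mol too high.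

Where on the stretch does that summit stand? The transition state comes at 50% of the stretch of the path in which the bonds change. The blind forecast that the transition state would be late does not hold: judged by how far the bond changes have come, the transition state is central.

And the sequence of the two bonds? For the bond to the old carbon, C4-C1 is half changed at 46% of the stretch of the path in which the bonds change. For the bond to the new one, C1-C5 is half changed at 54% of that stretch. As to the sequence, the blind forecast that the two bonds would change together along the path has the numbers leaning against it: they put the breaking of C4-C1 ahead, though not by enough on every measure for a firm call.

Concerning the profile as a whole, the forecast that the path would run in one stage holds: the path has a single stage.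

What remains is the product end, and there we look once more at C1 between its two carbons. Close to the end of the stretch, at 99% of the stretch of the path in which the bonds change the electronic energy at B3LYP-D3(BJ)/def2-SVP in the gas phase is 26.6 kcal/mol above the minimum at the reactant end of the path, with C1-C5 at 1.64 Å (bond order 0.94), C4-C1 at 2.47 Å (0.05).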